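In `C/C(C1CCC1)=[C:2]1\[CH2:9][C:1](=O)[O:4]1>>CC(C1CCC1)=[C:2]=[O:4].O=[C:1]=[CH2:9]`, two bonds have to break, C9-C2 and C1-O4, and none forms as drawn. The reactant `C/C(=[C:2]1\[CH2:9][C:1](=O)[O:4]1)C1CCC1` carries a ring of four atoms, made up of one oxygen and three carbons. C2 bears the exocyclic double bond to the carbon with the methyl group and the cyclobutyl ring, and C1 bears the carbonyl oxygen. The two breaking bonds lie opposite each other in the ring, so cutting both leaves two fragments. C9-C1 rises to a double bond in `C=C=O`, and O4-C2 rises to a double bond in `CC(=C=O)C1CCC1`. As drawn, from left to right, this step is a [2+2] cycloreversion of a 4-alkylidene beta-lactone to two ketenes. How high is the barrier on the way to the two ketenes, what energy separates the two sides, and how far do these numbers differ from level to level? The saddle point and the minima on both sides were optimised at B3LYP-D3(BJ)/def2-SVP, and every other level below is a single point on those geometries. The level is B3LYP-D3(BJ)/def2-SVP in the gas phase and the energies are given in electronic energy, unless something else is named; a barrier is counted from the reactant at its lowest located minimum. On the geometry's own level, the path from the reactant to the ketenes has a 51.4 kcal/mol barrier in electronic energy above the reactant at its lowest located minimum at B3LYP-D3(BJ)/def2-SVP in the gas phase. For the two sides of the step, the calculation finds a reaction energy in electronic energy between the separate, relaxed molecules of the two sides at B3LYP-D3(BJ)/def2-SVP in the gas phase that comes to 30.4 kcal/mol.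

The first single point gives the step a 52.8 kcal/mol barrier in electronic energy above the reactant at its lowest located minimum at M06-2X/6-311+G(d,p)//B3LYP-D3(BJ)/def2-SVP in the gas phase. For the two sides it yields a reaction energy in electronic energy between the separate, relaxed molecules of the two sides at M06-2X/6-311+G(d,p)//B3LYP-D3(BJ)/def2-SVP in the gas phase that comes to 28.9 kcal/mol. Going from B3LYP-D3(BJ)/def2-SVP to M06-2X/6-311+G(d,p)//B3LYP-D3(BJ)/def2-SVP, in electronic energy in the gas phase, raises the barrier, counted from the reactant at its lowest located minimum, by 1.4 kcal/mol. The second single point keeps the functional of the first and uses another basis set. The step then has a 53.4 kcal/mol barrier in electronic energy above the reactant at its lowest located minimum at M06-2X/def2-TZVP//B3LYP-D3(BJ)/def2-SVP in the gas phase, and its two sides show a reaction energy in electronic energy between the separate, relaxed molecules of the two sides at M06-2X/def2-TZVP//B3LYP-D3(BJ)/def2-SVP in the gas phase that comes to 29.1 kcal/mol. Going from B3LYP-D3(BJ)/def2-SVP to M06-2X/def2-TZVP//B3LYP-D3(BJ)/def2-SVP, in electronic energy in the gas phase, raises the barrier, counted from the reactant at its lowest located minimum, by 2.0 kcal/mol. The third single point pairs the basis set of the first with another functional. Here the step has a 53.5 kcal/mol barrier in electronic energy above the reactant at its lowest located minimum at ωB97X-D/6-311+G(d,p)//B3LYP-D3(BJ)/def2-SVP in the gas phase, and the two sides show a reaction energy in electronic energy between the separate, relaxed molecules of the two sides at ωB97X-D/6-311+G(d,p)//B3LYP-D3(BJ)/def2-SVP in the gas phase that comes to 29.8 kcal/mol. Going from B3LYP-D3(BJ)/def2-SVP to ωB97X-D/6-311+G(d,p)//B3LYP-D3(BJ)/def2-SVP, in electronic energy in the gas phase, raises the barrier, counted from the reactant at its lowest located minimum, by 2.1 kcal/mol. The fourth single point pairs the basis set of the second with a further functional. The step now has a 54.1 kcal/mol barrier in electronic energy above the reactant at its lowest located minimum at ωB97M-V/def2-TZVP//B3LYP-D3(BJ)/def2-SVP in the gas phase, and the two sides show a reaction energy in electronic energy between the separate, relaxed molecules of the two sides at ωB97M-V/def2-TZVP//B3LYP-D3(BJ)/def2-SVP in the gas phase that comes to 30.5 kcal/mol. Going from B3LYP-D3(BJ)/def2-SVP to ωB97M-V/def2-TZVP//B3LYP-D3(BJ)/def2-SVP, in electronic energy in the gas phase, raises the barrier, counted from the reactant at its lowest located minimum, by 2.7 kcal/mol.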